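`CC[CH2:1][O:3][C:8](N)=O`

Take the ring of four reacting atoms at the saddle point of this step, C1, H1, C8 and O3, and read those atoms off the drawing: `CC[CH2:1][O:3][C:8](N)=O>>CC[CH:1]=[O:3].N[CH:8]=O`. The bonds that change in this step: a carbon-hydrogen bond forms, a carbon-hydrogen bond breaks, a carbon-oxygen bond breaks and a carbon-oxygen single bond becomes a double bond; the members of its class, steps that start from one molecule, drawn from two public data sets and recomputed here, share this pattern. The sorting looks at the changing bonds and at which of them share an atom, at nothing beyond in the molecule; the members hold up to 9 non-hydrogen atoms.

What do you have on the left? One molecule, propyl carbamate. C1 carries an ethyl group and two hydrogens, and H1 is the one of these that moves. C1 is singly bonded to O3, and O3 is singly bonded to C8. What sits on C8? An amino group and a doubly bonded oxygen, and you will find no hydrogen on that carbon in the reactant. O3 has two neighbours, C1 and C8, and it is the atom that joins the propyl chain to the carbamate group.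

Now, which bonds change between the named atoms? Start with H1: the C1-H1 bond breaks and the C8-H1 bond forms. Then look at O3: the C8-O3 bond breaks and C1-O3 rises to a double bond.

What do you hold on the right? Two molecules from one. Propanal has the new double bond, and its C1 bears O3, the ethyl group and one hydrogen. Formamide has the new bond to hydrogen, and its C8 bears the former H1, the amino group and the doubly bonded oxygen.

In this class one molecule passes through the saddle point; its barriers here are measured from the minimum at the reactant end of the path, at B3LYP-D3(BJ)/def2-SVP, on that level's own geometries and harmonic frequencies, the gas ideal at 1 atm, 298.15 K. Zero-point energy, thermal enthalpy and entropy all change on the way up; the first two changes, and minus the temperature times the third, make the electronic barrier a free energy of activation. This step's barrier goes from 87.7 kcal/mol in electronic energy to 84.8 kcal/mol in free energy: by -2.9 kcal/mol. -4.1 kcal/mol is the median correction over 63 of the class's steps, and -5.7 kcal/mol to -2.8 kcal/mol holds four in five of them; the step told here lies inside that range. With 4.1 kcal/mol taken off, the electronic barrier met the barrier in free energy within 1.6 kcal/mol in at least four of five counted steps; the same serves for a further step of the class. The rule's answer for this step is 83.6 kcal/mol, the calculated barrier 84.8 kcal/mol; they part by 1.2 kcal/mol: inside the margin.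

How often such an estimate holds was counted on some computed cases of the class; for further cases it may hold less often.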